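The bonds to be made and broken can be read from the labels of `c1cc([C:8]([CH:4]=[C:2]=[O:10])=[O:6])co1.FC(F)(F)[CH:7]=[O:9]>>FC(F)(F)[C@H:7]1[O:6][C:8](c2ccoc2)=[CH:4][C:2](=[O:10])[O:9]1`: O6-C7 and C2-O9 are new on the product side, and the drawing breaks no bond outright.

The step drawn here, read from left to right, is a [4+2] cycloaddition of an alpha-oxoketene with a carbonyl compound to a 1,3-dioxin-4-one.

What are the two molecules on the left? The molecule `[O:10]=[C:2]=[CH:4][C:8](=[O:6])c1ccoc1` carries a ketene unit: O10 is double-bonded to C2, and C2 is double-bonded to C4. C4 bears one hydrogen and is joined to C8, the ketone carbon. C8 holds O6 as its carbonyl oxygen and carries a furan ring, bound through a carbon that has no bond to the furan oxygen. The second reactant, `[O:9]=[CH:7]C(F)(F)F`, is trifluoroacetaldehyde: C7 bears one hydrogen and the trifluoromethyl group, and is double-bonded to O9.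

What stands on the right? There is one molecule, `[O:10]=[C:2]1[CH:4]=[C:8](c2ccoc2)[O:6][C@H:7](C(F)(F)F)[O:9]1`, with a six-membered ring that holds two oxygen atoms. Going round that ring, the atoms are C7, O6, C8, C4, C2 and O9.

What becomes of the double bonds at the reacting atoms? C7-O9 drops to a single bond. O6-C8 drops to a single bond. C4-C2 drops to a single bond. C8-C4 rises to a double bond.

What do the two new bonds leave at their carbons? C7 is now a stereocentre, drawn as one enantiomer, with O6 and O9 both attached to it. C2 is now the carbonyl carbon of a ring ester, bonded to O9, O10 and C4.

All energies are electronic energies in the gas phase; only the level of the energy changes: the geometries are those of B3LYP-D3(BJ)/def2-SVP; each reaction energy is taken between the separate, relaxed molecules of the two sides.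

For this step the calculation gives a reaction energy of -35.9 kcal/mol at M06-2X/def2-TZVP and of -33.3 kcal/mol at ωB97M-V/def2-TZVP: a shift of +2.6 kcal/mol.

For this class (473 counted steps), the median shift is +1.9 kcal/mol and eight of ten fall between +1.2 kcal/mol and +2.5 kcal/mol; this step is among those counted and lies over that span.

For a further step in this class, add 1.9 kcal/mol to its reaction energy at M06-2X/def2-TZVP to estimate the one at ωB97M-V/def2-TZVP, with a margin of 0.7 kcal/mol, that span's farthest reach from its median; that margin is on the change of level alone.

On this step: -35.9 kcal/mol plus 1.9 kcal/mol gives -34.0 kcal/mol; the value computed at ωB97M-V/def2-TZVP is -33.3 kcal/mol, 0.7 kcal/mol away, inside the margin; a step beyond the span's end nearer the median can still lie inside the margin, which is the span's longer side.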